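`C=C1[CH-:1][C@H:2](N)[N+:6]1=C`

How far apart do the barriers of this ring opening lie in two kinds of calculation, and what should I allow for on the next step of its sort?

Start with what stands around the reacting atoms: an amino group on C2, and right beside it the positively charged ring nitrogen N6, in the step drawn as `C=C1[CH-:1][C@H:2](N)[N+:6]1=C>>C=C(/[CH:1]=[CH:2]/N)[N:6]=C`. The steps classed with this one are steps that start from one molecule, taken from a public data set and computed anew; they share one pattern of bonds with it: a carbon-nitrogen bond breaks and a carbon-carbon single bond becomes a double bond. The class takes in which changing bonds share an atom and leaves out all else in a structure; in size the members go up to 10 non-hydrogen atoms.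

The reactant is a four-membered ring made of N6, C2, C1 and one unlabelled carbon. That unlabelled carbon joins C1 to N6 and carries a methylene group through a double bond outside the ring. C1 bears one hydrogen and the formal negative charge. C2 is a stereocentre as drawn, with one hydrogen and the amino group. N6 bears the formal positive charge and a double bond to a second methylene carbon outside the ring. The molecule as a whole is neutral.

In the step, C2-N6 breaks and the ring opens, and C1-C2 rises to a double bond. The product is an open chain with no formal charges. New in it is the C1-C2 double bond, trans as drawn, with the amino group on C2. N6 is now a neutral imine nitrogen with two neighbours.

On geometries from B3LYP-D3(BJ)/def2-SVP throughout: electronic energies in the gas phase, with barriers from the minimum at the reactant end of the path.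

+0.2 kcal/mol: by so much this step's barrier moves from B3LYP/def2-SVP, 0.9 kcal/mol, to B3LYP-D3(BJ)/def2-SVP, 1.1 kcal/mol. The class's own record, 87 steps computed alike: a median move of +0.2 kcal/mol, eight of ten from -0.1 kcal/mol to +0.5 kcal/mol: this step lies inside that span. A small median move, +0.2 kcal/mol: the allowance is what to mind; the barrier at B3LYP-D3(BJ)/def2-SVP of a next step computed alike is estimated by its barrier at B3LYP/def2-SVP with the class's median added, give or take 0.3 kcal/mol: in the class itself that held for eight of ten or more of the steps. With nothing added this step's barriers at B3LYP/def2-SVP and at B3LYP-D3(BJ)/def2-SVP lie 0.2 kcal/mol apart; the class's median added gives a sum of 1.1 kcal/mol, 0.0 kcal/mol away: within the allowance. This step belongs to the 87 steps counted.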